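As drawn in `CC(C)(C)[C:1]1=[CH:6][CH:10]=[CH:4][CH2:7][S:2](=O)(=O)[CH2:8]1>>CC(C)(C)[C:1](/[CH:6]=[CH:10]\[CH:4]=[CH2:7])=[CH2:8].O=[S:2]=O`, the sulfur S2 carries two oxygens and stands between the methylene carbons C7 and C8; the ring neighbour of C8 is C1, which bears a tert-butyl group, and the ring neighbour of C7 is C4, which bears one hydrogen. As drawn, from left to right, this step is a cheletropic loss of sulfur dioxide from a 2,7-dihydrothiepine 1,1-dioxide to a hexa-1,3,5-triene whose middle double bond is cis along the chain. The reactant `CC(C)(C)[C:1]1=[CH:6][CH:10]=[CH:4][CH2:7][S:2](=O)(=O)[CH2:8]1` is a seven-membered ring of one sulfur and six carbons. Its ring holds two double bonds, C6-C1 and C4-C10, linked by the single bond C10-C6, and the single bonds C7-C4 and C1-C8 attach the methylene carbons. The product side has two separate molecules. One is `[CH2:7]=[CH:4]/[CH:10]=[CH:6]\[C:1](=[CH2:8])C(C)(C)C`, an open chain of six carbons in the sequence C8, C1, C6, C10, C4, C7, with C7 and C8 as its two methylene ends. The other is `O=[S:2]=O`, sulfur dioxide, which consists of S2 and its two oxygens. Gone are C7-S2 and C8-S2, the two bonds that break. Each of C7-C4, C10-C6 and C1-C8 rises to a double bond. Each of C4-C10 and C6-C1 drops to a single bond. One set of geometries, optimised at B3LYP-D3(BJ)/def2-SVP, serves both levels; a reaction energy is the difference between the separate, relaxed molecules of the two sides; the comparison is of electronic energies in the gas phase. For this step the calculation gives a reaction energy of 7.5 kcal/mol at B3LYP/def2-SVP and of 17.6 kcal/mol at B3LYP-D3(BJ)/def2-SVP, a shift of +10.1 kcal/mol. Among the 137 steps counted for this class, the median shift is +8.9 kcal/mol and eight of ten fall between +8.4 kcal/mol and +9.9 kcal/mol; this step is among those counted and lies over that span. For a further step of this class, the estimate of the reaction energy at B3LYP-D3(BJ)/def2-SVP is the value at B3LYP/def2-SVP plus 8.9 kcal/mol, with a margin of 1.0 kcal/mol, that span's farthest reach from its median; it is the shift's spread that the margin measures: how near either level comes to the true value is another matter. This step by the rule: 7.5 kcal/mol plus 8.9 kcal/mol comes to 16.4 kcal/mol; the calculation at B3LYP-D3(BJ)/def2-SVP has 17.6 kcal/mol; the difference, 1.2 kcal/mol, is outside the margin.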